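Notes to self on the amino shift in `CC(=C\N)/N=N\N`, written so I can recalibrate later. The forecaster could see the two drawn structures, the bonds that change, the level and the medium. It could see no energy, no length and no bond order from the calculation.

The drawn reaction is `C[C:9](/[N:1]=[N:4]\[NH2:3])=[CH:2]\N>>C[C:9](=[N+:1]=[N-:4])[CH:2](N)[NH2:3]`. The terminal amino nitrogen N3 sits on N4 in the reactant and on C2 in the product `C[C:9](=[N+:1]=[N-:4])[CH:2](N)[NH2:3]`. N3-C2 forms and N3-N4 breaks. C2 already carries one amino group, so it ends up with two. C9 keeps its methyl group and carries the N1, N4 unit on both sides of the arrow. The reacting atoms N3, N4, N1, C9 and C2 close a ring of five atoms at the transition state.

Now the forecast, in short. The forecaster reasoned that the lone pair on N3 could attack C2 while the link to N4 is being given up. It thought that the amino group on C2 should make that carbon a poor target for an incoming nitrogen, but it thought that the azo unit on C9 and the growing diazo group should pull density the other way. The forecaster judged that these effects would roughly cancel. It reasoned that giving up a nitrogen-nitrogen bond while making a carbon-nitrogen bond at a carbon that has to rehybridise would be a demanding reorganisation. It also thought that the product would gain no strong stabilisation over the conjugated reactant. A high barrier was expected from these two points. For the geometry, the forecaster pictured the old nitrogen-nitrogen bond as strongly stretched at the saddle point, and it expected the new carbon-nitrogen contact to be only partly made and slightly longer still. The forecaster assumed that making and breaking would be roughly balanced, and it concluded that the transition state should be central.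

On to the calculation, geometry to begin with. The optimised saddle point has a single imaginary frequency of 293i cm-1, and the path runs in one stage. For the new bond, the structure shows an N3-C2 distance of 1.99 Å at the transition state, to be set beside an N3-C2 distance of 1.46 Å at the product end of the path. On this contact, the blind forecast of 2.05 Å for N3-C2 at the transition state is 0.06 Å longer than the calculated value and counts as a hit.

The old bond comes next. It starts from an N3-N4 distance of 1.37 Å at the reactant end of the path, and the saddle point has an N3-N4 distance of 1.45 Å at the transition state. The forecast of 1.95 Å for N3-N4 is 0.50 Å longer than the calculated value.

The motion along the imaginary mode is worth writing down too: of the stretching of the two forming and breaking bonds in the imaginary mode, N3-C2 makes up 94%, and of the stretching of the two forming and breaking bonds in the imaginary mode, N3-N4 makes up 6%.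

A convention before any bond order: by bond order is meant the Wiberg bond order in the IAO basis, by charge the IAO charge, at B3LYP-D3(BJ)/def2-SVP. The two bonds of interest come out as N3-C2 with a bond order of 0.45 at the transition state and N3-N4 with a bond order of 1.00. In the chain between them I note N1-N4 with a bond order of 1.51, C9-N1 with a bond order of 1.47 and C9-C2 with a bond order of 1.11. In terms of progress, N3-C2 has covered 42% of the way to its product bond order, whereas N3-N4 has covered 13% of the way to its product bond order. As for the sequence, along the path N3-N4 lags behind N3-C2. The computed measure of balance is a synchronicity of 0.47 at the transition state, and the two forming and breaking bonds have made 28% of their change in bond order on average at the transition state. Making and breaking are less balanced than the forecaster assumed, with making ahead. Regarding where the saddle point lies on the path, the blind forecast that the transition state would be central does not hold: the saddle point is early.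

Charges, each with its reactant value next to it. N4 carries -0.05 e on N4 at the reactant end of the path and -0.26 e on N4 at the transition state. For the migrating nitrogen I find -0.41 e on N3 at the reactant end of the path and -0.31 e on N3 at the transition state. The carbon that receives it has -0.06 e on C2 at the reactant end of the path and 0.06 e on C2 at the transition state.

Energies come at the end of these notes. The convention: the level is ωB97M-V/def2-TZVP//B3LYP-D3(BJ)/def2-SVP in the gas phase and the energies are given in electronic energy, unless something else is named; a barrier is counted from the minimum at the reactant end of the path. The two minima are linked by a reaction energy in electronic energy between the minima at the two ends of the path at ωB97M-V/def2-TZVP//B3LYP-D3(BJ)/def2-SVP in the gas phase that comes to -13.0 kcal/mol. At this level the product gains more stabilisation over the reactant than the forecaster expected. The climb to the saddle point comes out as a barrier of 28.8 kcal/mol in electronic energy above the minimum at the reactant end of the path at ωB97M-V/def2-TZVP//B3LYP-D3(BJ)/def2-SVP in the gas phase. For the height, the blind forecast of 38.0 kcal/mol for the barrier in electronic energy above the minimum at the reactant end of the path at ωB97M-V/def2-TZVP//B3LYP-D3(BJ)/def2-SVP in the gas phase lies 9.2 kcal/mol over the calculated value.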